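`C[C:3]([CH3:7])=[C:1](C)[C:5](c1ccco1)=[O:8]>>C[C:3](=[CH2:7])/[C:1](C)=[C:5](/c1ccco1)[OH:8]`

`C[C:3]([CH3:7])=[C:1](C)[C:5](C1CC1)=[O:8]>>C[C:3](=[CH2:7])/[C:1](C)=[C:5](/C1CC1)[OH:8]`

One class holds both reactions shown: taken from left to right as drawn, either one is a [1,5] sigmatropic shift of hydrogen from a methyl group, cis to the carbonyl group, to the oxygen of an enone or enal, giving a dienol.

One group is swapped between the two structures: the 2-furyl member carries a 2-furyl group on C5, and the cyclopropyl member carries a cyclopropyl group there. The 2-furyl group is a five-membered ring holding one oxygen, attached through the carbon next to that oxygen; the cyclopropyl group is a three-membered ring of carbon atoms.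

Everything else in these notes goes for both members. The left-hand side is the enone: C5 is double-bonded to O8 and joined to C1, C1 is double-bonded to C3, and C3 carries the methyl carbon C7, which holds H7. The right-hand side is the dienol. Reading across, the H7-O8 bond forms and H7-C7 breaks. C7-C3 rises to a double bond, and C1-C5 rises to a double bond. C3-C1 drops to a single bond, and C5-O8 drops to a single bond.

Where the swapped group sits: directly on C5 on each side, so on an atom whose bonds change, as C5 is one end of both C1-C5 and C5-O8. C7 stands three bonds away from C5.

Right-hand side less left-hand side, taken between the reactant and the product, each at its lowest located minimum: that is either member's reaction energy; in the solvent model no structure is relaxed again: reactants and products stand as optimised in the gas phase; lower means more negative or less positive, and a lower member is named only where the two differ by more than 1.0 kcal/mol; what is compared throughout is the electronic reaction energy at B3LYP-D3(BJ)/def2-SVP.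

The 2-furyl member has a reaction energy of 10.6 kcal/mol in the gas phase, the cyclopropyl member one of 12.1 kcal/mol; the two differ by 1.5 kcal/mol, with the 2-furyl member the lower.

The 2-furyl member's reaction energy in a conductor-like polarizable continuum model of toluene amounts to 11.3 kcal/mol, the cyclopropyl member's to 12.6 kcal/mol: the 2-furyl member is lower in reaction energy by 1.3 kcal/mol.

The difference, the cyclopropyl member's reaction energy less the 2-furyl member's, is itself a reaction energy: that of a formal exchange, the cyclopropyl member's reaction run forwards and the 2-furyl member's run backwards.

The step from the gas phase to the conductor-like model of toluene changes the reaction energy of the 2-furyl member by +0.7 kcal/mol and that of the cyclopropyl member by +0.5 kcal/mol; with its sign, the difference is +1.5 kcal/mol before and +1.3 kcal/mol after the change, 0.2 kcal/mol apart.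

From 120 reactions of this class 148 pairs were formed and counted: one reaction energy shifts by 0.5 kcal/mol and a pair's difference by 0.2 kcal/mol (median sizes); in eight pairs out of ten the difference changes by 0.4 kcal/mol at most; a lower member can be named in the gas phase in 89 pairs: in the conductor-like model of toluene the same member is lower in 86, the other in none, and the call is too close in 3; this pair was itself counted for the class.

On a further pair from this class, no correction is applied: the difference in the gas phase is taken over in the conductor-like model of toluene, and eight times out of ten that misses by 0.4 kcal/mol or less; the lower member stays the lower in 86 of 89 pairs that can be ranked; single reaction energies are shifted at least twice as much, 0.5 kcal/mol against 0.2 kcal/mol in the median; the 0.4 kcal/mol reflects how the differences scatter, not how accurate the continuum model is.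

This pair's own difference changes by 0.2 kcal/mol between the two settings, within the rule's 0.4 kcal/mol; the 2-furyl member stays the lower member, in the gas phase and in the conductor-like model of toluene.

How often such an estimate holds was counted on some computed cases of the class; for further cases it may hold less often.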